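Take the forecaster's first look with me: `CC/[N:7]=[C:6](\COC(C)=O)[N:9](C)[C:2](C)=O>>CC[N:7](/[C:6](COC(C)=O)=[N:9]/C)[C:2](C)=O`. As drawn, from left to right, this step is a 1,3-shift of an acyl group between the two nitrogens of an amidine. Its first thought was that the acetyl carbon would end up caught between the two nitrogens, tied to both of them at the top of the climb.

Now read the drawing for yourself. C2 is the carbonyl carbon of the acetyl group. On the left, the acetyl group stands on N9, the nitrogen with the methyl group, and C6-N7 is the double bond. On the right, it stands on N7, the nitrogen with the ethyl group, and N9-C6 is the double bond. So C2-N9 breaks, C2-N7 forms, N9-C6 rises to a double bond and C6-N7 drops to a single bond.

How hard should that be? The forecaster reasoned that N7 would be a good internal nucleophile through its conjugation into the amidine. It expected N9 to be stabilized as it left, since its lone pair would become the new double bond to C6. The forecaster argued that the tight cyclic arrangement would still cost a good deal of energy. It thought that the acyl carbon would partly lose its conjugation with the carbonyl oxygen, and it thought that the planarity of the amidine would be disturbed. It expected these costs to fix the height of the barrier.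

And where should the transition state lie? The forecaster reasoned that reactant and product would be nearly the same molecule, differing in which alkyl nitrogen would hold the acetyl group. It expected a step close to thermoneutral and a central transition state. The two partial bonds should then have almost equal lengths. The forecaster judged the ethyl nitrogen a little more encumbered than the methyl nitrogen, and it expected C2-N7 to be marginally the longer of the two.

You have the whole forecast now, so turn to the calculation. One convention comes along with every energy: barriers are counted from the minimum at the reactant end of the path; unless something else is named they are given in electronic energy, in the gas phase, at ωB97M-V/def2-TZVP//B3LYP-D3(BJ)/def2-SVP. How high is the climb? The calculation gives a barrier in electronic energy above the minimum at the reactant end of the path at ωB97M-V/def2-TZVP//B3LYP-D3(BJ)/def2-SVP in the gas phase that comes to 32.2 kcal/mol. The blind forecast of 28.0 kcal/mol for the barrier in electronic energy above the minimum at the reactant end of the path at ωB97M-V/def2-TZVP//B3LYP-D3(BJ)/def2-SVP in the gas phase came out 4.2 kcal/mol too low. And the two ends of the path? The step comes with a 0.6 kcal/mol reaction energy in electronic energy between the minima at the two ends of the path at ωB97M-V/def2-TZVP//B3LYP-D3(BJ)/def2-SVP in the gas phase.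

Next, the bond that is going. The path opens with a C2-N9 distance of 1.40 Å at the reactant end of the path, and the optimised structure of the saddle point has a C2-N9 distance of 1.69 Å at the transition state. The forecast of 1.83 Å for C2-N9 came out 0.14 Å too long, which counts as a hit. What about the bond being made? Its reference is a C2-N7 distance of 1.40 Å at the product end of the path, and the transition state stands at a C2-N7 distance of 1.75 Å at the transition state. The forecast of 1.87 Å for C2-N7 came out 0.12 Å too long, which counts as a hit. Side by side, C2-N9 at the transition state, 1.69 Å, is shorter than C2-N7, 1.75 Å.

How far have the bonds come? Fix the terms with me: by bond order is meant the Wiberg bond order in the IAO basis, by charge the IAO charge, at B3LYP-D3(BJ)/def2-SVP. The calculation finds a bond order of 0.56 for C2-N7 at the transition state and a bond order of 0.62 for C2-N9. Inside the amidine unit, you meet a bond order of 1.43 for N9-C6 beside a bond order of 1.43 for C6-N7. What of the three atoms that trade electrons? Computed values for the acetyl carbon are 0.43 e on C2 at the reactant end of the path and 0.45 e on C2 at the transition state. For the nitrogen that lets go, you have -0.18 e on N9 at the reactant end of the path and -0.21 e on N9 at the transition state. For the nitrogen that attacks, you have -0.30 e on N7 at the reactant end of the path and -0.25 e on N7 at the transition state.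

Now put the progress into figures. C2-N7 has made 49% of its change in bond order, and C2-N9 has made 45% of its change in bond order. The two forming and breaking bonds have made 47% of their change in bond order on average. At the transition state, C2-N7 and C2-N9 are about equally far along. So where on the path does the transition state lie? The blind forecast that the transition state would be central holds: the transition state is central.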